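The bonds to be made in `C=CC[N:2]=[N+:5]=[N-:6].C1COC([C:4]#[CH:9])O1>>C=CC[n:2]1[n:5][n:6][c:4](C2OCCO2)[cH:9]1` are N2-C9 and N6-C4, and no atom parts from its neighbour on the way. N2 carries the carbon chain with the terminal alkene, N5 stands in the middle of the nitrogen row with a formal positive charge, and N6 ends the row with a formal negative charge. On the other partner, C9 is the alkyne carbon that bears hydrogen, and C4 is the alkyne carbon that bears the ring with two oxygens. The new bonds therefore join the two ends of the nitrogen row to the two alkyne carbons: N2 joins C9 and N6 joins C4. The drawn product holds N2, N5, N6, C4 and C9 in one ring, with the chain on N2, the ring with two oxygens on C4 and the hydrogen on C9; the formal charges of the nitrogen row are gone. The step drawn here, read from left to right, is a 1,3-dipolar cycloaddition of an azide to an alkyne.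

At the saddle point the reacting atoms form a ring of five atoms. That saddle point and the minima on both sides were optimised at B3LYP-D3(BJ)/def2-SVP; M06-2X/def2-TZVP and PBE0-D3(BJ)/def2-SVP are single points on those geometries. How high is the barrier at each of these levels, and how far does the number differ from one level to the next? Where does the end of the path lie at each level?

The setting, unless another is named: electronic energy, B3LYP-D3(BJ)/def2-SVP, the gas phase, with a barrier measured from the complex of the two partners. Two shifts are to be told, each counted from the geometry's own level. For the first single-point level, from B3LYP-D3(BJ)/def2-SVP to M06-2X/def2-TZVP//B3LYP-D3(BJ)/def2-SVP the barrier, counted from the complex of the two partners, rises by 5.5 kcal/mol; both barriers are in electronic energy in the gas phase. For the second single-point level, from B3LYP-D3(BJ)/def2-SVP to PBE0-D3(BJ)/def2-SVP//B3LYP-D3(BJ)/def2-SVP the barrier, counted from the complex of the two partners, moves by 0.8 kcal/mol: the two values count as about the same; both barriers are in electronic energy in the gas phase. The barriers themselves come next, in the same order of levels and headed by the geometry's own: the barrier in electronic energy above the complex of the two partners in the gas phase, always with the saddle point and the minima on both sides as optimised at B3LYP-D3(BJ)/def2-SVP, comes to 18.5 kcal/mol at B3LYP-D3(BJ)/def2-SVP, 24.0 kcal/mol at M06-2X/def2-TZVP and 17.7 kcal/mol at PBE0-D3(BJ)/def2-SVP.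

The question of where the path ends remains. The geometry's own level places the step at a -72.1 kcal/mol reaction energy at B3LYP-D3(BJ)/def2-SVP in the gas phase, in electronic energy, between the minima at the two ends of the path. The first single-point level gives a -71.0 kcal/mol reaction energy at M06-2X/def2-TZVP//B3LYP-D3(BJ)/def2-SVP in the gas phase, in electronic energy, between the minima at the two ends of the path. The second single-point level gives a -81.9 kcal/mol reaction energy at PBE0-D3(BJ)/def2-SVP//B3LYP-D3(BJ)/def2-SVP in the gas phase, in electronic energy, between the minima at the two ends of the path.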